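`N#Cc1ccc([C@@H:5]2[CH:6]=[CH:3][CH2:1][C:2](=O)[O:9]2)cc1>>N#Cc1ccc(/[CH:5]=[CH:6]/[CH:3]=[CH2:1])cc1.O=[C:2]=[O:9]`

`CC(=O)[C@H:5]1[CH:6]=[CH:3][CH2:1][C:2](=O)[O:9]1>>CC(=O)/[CH:5]=[CH:6]/[CH:3]=[CH2:1].O=[C:2]=[O:9]`

The two reactions drawn here belong to one class: read from left to right, each is a retro-hetero-Diels-Alder loss of carbon dioxide from a 3,6-dihydro-2-pyranone to a diene.

What stays the same in the 4-cyanophenyl member and the acetyl member is the reactant's core, a six-membered cyclic ester with one carbon-carbon double bond in its ring. Going round that ring from the ring oxygen O9, one meets the carbonyl carbon C2, which also bears the second oxygen, then the methylene carbon C1, then the alkene carbons C3 and C6, and then the stereocentre C5, which is bonded back to O9. In both members, two bonds break, C1-C2 and C5-O9, and no bond forms between atoms that were apart in the reactant. C1-C3 and C6-C5 each rise to a double bond, and C3-C6 drops to a single bond. O9-C2 rises to a double bond, and C2 departs with its two oxygens as carbon dioxide, the product common to both members.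

The one group that is changed stands directly on C5, a reacting atom that also bears one hydrogen. In the 4-cyanophenyl member, this group is a benzene ring bonded to C5 through one ring carbon, with the cyano group at the opposite ring position. In the acetyl member, it is an acetyl group bonded to C5 through its carbonyl carbon. Each member's other product is a diene with a methylene end at C1 and the changed group on C5, with C6-C5 drawn trans.

Every barrier below is an electronic energy in the gas phase; two barriers that lie 1.0 kcal/mol or less apart count as too close to call; either member's barrier starts from the reactant at its lowest located minimum; the geometries come from B3LYP-D3(BJ)/def2-SVP for both levels.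

At B3LYP-D3(BJ)/def2-SVP one finds a barrier of 32.2 kcal/mol for the 4-cyanophenyl member and of 37.6 kcal/mol for the acetyl member: the 4-cyanophenyl member has the lower barrier, by 5.4 kcal/mol.

At ωB97M-V/def2-TZVP the barrier is 39.5 kcal/mol for the 4-cyanophenyl member and 44.8 kcal/mol for the acetyl member; the gap is 5.3 kcal/mol, and the lower barrier is the 4-cyanophenyl member's.

The 4-cyanophenyl member's barrier moves by +7.3 kcal/mol from B3LYP-D3(BJ)/def2-SVP to ωB97M-V/def2-TZVP, the acetyl member's by +7.2 kcal/mol; the gap, the acetyl member's barrier less the 4-cyanophenyl member's, goes from +5.4 kcal/mol to +5.3 kcal/mol: a move of 0.1 kcal/mol.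

Taking the counted pairs of the class together, 387 pairs of 306 reactions, a gap moves by 0.6 kcal/mol in the median where a barrier moves by 5.7 kcal/mol (sizes alone), and by 1.3 kcal/mol or less in eight pairs of ten; counted over the 267 pairs whose gap is called at B3LYP-D3(BJ)/def2-SVP: the same order at ωB97M-V/def2-TZVP in 226, the other order in none, too close to call in 41; this pair is among those counted.

Turning to a further pair of the class, carry the gap over from B3LYP-D3(BJ)/def2-SVP to ωB97M-V/def2-TZVP unchanged and allow 1.3 kcal/mol, which covers eight cases of ten; a barrier by itself moves by 5.7 kcal/mol in the median, at least twice as far as a gap (0.6 kcal/mol); how true either level is lies outside these numbers.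

Worked on this pair: a move of 0.1 kcal/mol, within the allowance of 1.3 kcal/mol; the 4-cyanophenyl member has the lower barrier at B3LYP-D3(BJ)/def2-SVP and at ωB97M-V/def2-TZVP alike: the order holds.

How often such an estimate holds was counted on some computed cases of the class; for further cases it may hold less often.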